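Let us put the whole step on the board: `N#C[C:5]1=[C:4](c2ccccc2Cl)[C@H:7]2O[C@@H:1]1[CH:3]=[CH:6]2>>N#C[c:5]1[c:4](-c2ccccc2Cl)[cH:7]o[cH:1]1.[CH:6]#[CH:3]`. On the left side, the cyano group sits on C5 and the chlorophenyl group on C4, and C4 and C5 are joined by a double bond. Beside them stand the two bridgehead carbons, C1 next to C5 and C7 next to C4. Both bridgeheads carry the ring oxygen. C1 also carries C3 and C7 carries C6, and C3 and C6 are doubly bonded to each other. Two bonds break in the drawing: C7-C6 and C1-C3. The step drawn here, read from left to right, is a retro-Diels-Alder loss of an alkyne from a 7-oxanorbornadiene to a furan.

What would one expect from these structures? The forecaster judged the barrier from the drawing alone. It expected the barrier to be lowered somewhat by the conjugation that the cyano and aryl groups would gain as the furan took shape. The forecaster reasoned that the cyano group on C5 would weaken C1-C3 relative to C7-C6. It reasoned that the cyano group would support delocalization across C1, C5 and C4 better than the twisted aryl ring would support delocalization across C7, C4 and C5, but this premise is probably mistaken, since the cyano group sits on the middle carbon of the first allyl unit, where it can give little such support. The forecaster expected C1-C3 to lengthen earlier than C7-C6. The two bonds should go in one concerted motion with no discrete intermediate and no shoulder on the path. The forecaster reasoned that the transition state would lie centrally because much bond breaking should come before the furan offered any stabilization, while the alkyne would still be short of formed.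

Now we turn to the calculation, and we fix our conventions. Energies are given in electronic energy at B3LYP-D3(BJ)/def2-SVP in the gas phase, unless something else is named, and a barrier is counted from the minimum at the reactant end of the path. By bond order is meant the Wiberg bond order in the IAO basis, by charge the IAO charge.

We put the chalk on C7-C6 and C1-C3: 3% into the stretch of the path in which the bonds change, the electronic energy at B3LYP-D3(BJ)/def2-SVP in the gas phase stands at 6.1 kcal/mol above the minimum at the reactant end of the path; C7-C6 is 1.69 Å long (bond order 0.89), C1-C3 is 1.64 Å long (0.92). Now we take the same pair, C7-C6 and C1-C3, once more: 51% into that stretch the energy stands at 38.2 kcal/mol; C7-C6 is 2.18 Å long (bond order 0.39), C1-C3 is 2.11 Å long (0.42). At 51% of that stretch the path is not yet at its end: the energy there lies 26.2 kcal/mol above the minimum at the product end of the path. The calculation returns a reaction energy in electronic energy between the minima at the two ends of the path at B3LYP-D3(BJ)/def2-SVP in the gas phase that comes to 12.0 kcal/mol.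

Where does the transition state lie? The transition state comes at 53% of the stretch of the path in which the bonds change. The blind forecast that the transition state would be central does not hold: judged by how far the bond changes have come, the transition state is late.

Do C1-C3 and C7-C6 change together or in turn? C1-C3 reaches half of its change at 47% of the stretch of the path in which the bonds change, and C7-C6 reaches half of its change at 44% of that stretch. The blind forecast that C1-C3 would change before C7-C6 along the path has the numbers leaning against it: they put C7-C6 ahead, both here and in the bond lengths above, though not by enough on every measure for a firm call.

On the shape of the path, the forecast that the path would run in one stage holds: the path runs in one stage.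

That leaves the height of the climb. For it we get a 42.3 kcal/mol barrier in electronic energy above the minimum at the reactant end of the path at ωB97M-V/def2-TZVP//B3LYP-D3(BJ)/def2-SVP in the gas phase. The profile we have been following carries a 38.3 kcal/mol barrier in electronic energy above the minimum at the reactant end of the path at B3LYP-D3(BJ)/def2-SVP in the gas phase. The blind forecast of 31.0 kcal/mol for the barrier in electronic energy above the minimum at the reactant end of the path at B3LYP-D3(BJ)/def2-SVP in the gas phase came out 7.3 kcal/mol too low.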